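`CC[c:8]1o[cH:4][cH:5][cH:9]1.c1coc(C[CH:6]=[O:7])c1`

I start with what both reactions share. The partner is the same furan, `CC[c:8]1[cH:9][cH:5][cH:4]o1`, with an ethyl group on C8. Each aldehyde meets it through its carbonyl, C6 and O7. The 2-furyl member as drawn is `CC[c:8]1o[cH:4][cH:5][cH:9]1.c1coc(C[CH:6]=[O:7])c1>>CC[C@:8]12O[C@H:4]([CH:5]=[CH:9]1)[C@@H:6](Cc1ccco1)[O:7]2`. The fluoro member swaps the aldehyde alone, to `O=CCF`.

Now I read the drawing. Two bonds form: C4-C6 and C8-O7. C4 and C8 are the two ring carbons bonded to the furan oxygen, so the carbonyl bridges the ring across that oxygen. C6-O7 drops to a single bond, and C5-C9 rises to a double bond. C4-C5 and C9-C8 each drop to a single bond.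

Where is the change? The varied group, 2-furyl or fluoro, stands on the methylene bonded to C6. That methylene neither gains nor loses a bond. The group therefore sits on no reacting atom, and its carbon is next to one.

What does the swap do to the barrier? Does it reach C4-C6, at the carbon beside the methylene? Does it reach C8-O7, across the ring?

I need energies now. Unless the sentence names something else, read every energy as electronic energy at ωB97M-V/def2-TZVP on geometries from B3LYP-D3(BJ)/def2-SVP in the gas phase and every barrier as measured from the separated molecules. In the calculation, from the 2-furyl member to the fluoro member the barrier in electronic energy above the separated molecules at ωB97M-V/def2-TZVP//B3LYP-D3(BJ)/def2-SVP in the gas phase goes down by 1.9 kcal/mol, from 19.7 kcal/mol to 17.8 kcal/mol.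

Next I look at each transition state. In both members the reacting atoms form a ring of six atoms, and the shape is exo. The group stands beside C6. The bond to ask about now is C4-C6, and then C8-O7. Bond orders are Wiberg bond orders in the IAO basis and charges are IAO charges, at B3LYP-D3(BJ)/def2-SVP. I set the two optimised structures side by side: the two members are about the same in the C4-C6 distance, the C8-O7 distance, the charge on C4, the charge on C8, the charge on C6 and the charge on O7, all at the transition state.

Which new bond has come further within each member? I commit to one member at a time. For the 2-furyl member: at the transition state of the 2-furyl member, C8-O7 is less advanced than C4-C6. Now the fluoro member: at the transition state of the fluoro member, C4-C6 is further along than C8-O7.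

Where does the saddle point stand on the path? The transition state is central in both members.

Where does the step end? On the product side, the reaction energy in electronic energy between the separate, relaxed molecules of the two sides at ωB97M-V/def2-TZVP//B3LYP-D3(BJ)/def2-SVP in the gas phase for the 2-furyl member, -3.7 kcal/mol, and that for the fluoro member, -4.6 kcal/mol, are about the same.

My final question is how the pair looks at the level of the geometries. The barrier in electronic energy above the separated molecules at B3LYP-D3(BJ)/def2-SVP in the gas phase for the fluoro member, 15.6 kcal/mol, is lower than that for the 2-furyl member, 18.1 kcal/mol.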